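Which groups sit at the reacting atoms? In `COC[C:4]#[N+:3][CH-:8]/[CH:2]=[CH:10]\[CH3:6]>>COC/[CH:4]=[N:3]/[CH:8]=[CH:2]\[CH:10]=[CH2:6]`, a methoxymethyl group sits on C4, and C10 carries the methyl carbon C6, which holds H6.

The step drawn here, read from left to right, is a [1,6] shift of hydrogen from a methyl group, cis to the dipole on the far carbon of the vinyl group, to the nitrile carbon of a C-vinyl nitrile ylide, giving a 2-azatriene.

What joins these two ends in the reactant? A triple bond links C4 to N3, which bears the positive formal charge; N3 is bonded to C8, which bears the negative one and one hydrogen. C8 is bonded to C2, and a double bond links C2 to C10.

Which bonds change? H6-C6 breaks and H6-C4 forms. C6-C10 rises to a double bond, C2-C8 rises to a double bond, and C10-C2 drops to a single bond.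

What is new in the product? C4 now bears the former H6 beside the methoxymethyl group and a double bond to N3, C6 is a methylene end, and neither formal charge remains.

In this class one molecule passes through the saddle point; level, geometries and harmonic frequencies: B3LYP-D3(BJ)/def2-SVP, gas phase; both barriers count from the reactant at its lowest located minimum. At absolute zero the vibrations still hold energy, the zero-point energy; its change up to the saddle point corrects the electronic barrier. The electronic barrier of this step, 12.4 kcal/mol, becomes 10.4 kcal/mol with zero-point energy: the correction amounts to -2.0 kcal/mol. 166 steps counted for the class: a median correction of -2.2 kcal/mol, four in five between -2.5 kcal/mol and -2.0 kcal/mol; this step's correction lies at the upper end of that range. To estimate a further step of this class, take 2.2 kcal/mol off its electronic barrier and expect to be within 0.3 kcal/mol, as for at least four in five counted steps. Tried on this step: 12.4 kcal/mol with 2.2 kcal/mol taken off comes to 10.2 kcal/mol; the calculation gives 10.4 kcal/mol: 0.2 kcal/mol off, inside the margin.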